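The case turns on two small molecules and the groups they carry next to the reacting atoms. The nitrile oxide `CC(C)[C:4]#[N+:3][O-:2]` bears an isopropyl group on C4. C4 is bonded to N3, which carries the formal positive charge, and N3 is bonded to O2, which carries the formal negative charge. Its partner `Cl[C:9]#[CH:6]` is an alkyne whose two carbons, C6 and C9, are joined by a triple bond. C9 bears the chlorine and C6 bears a hydrogen. The ends of the alkyne thus differ, and the alkyne can meet C4 and O2 in two orientations.

One orientation, drawn as `CC(C)[C:4]#[N+:3][O-:2].Cl[C:9]#[CH:6]>>CC(C)[c:4]1[n:3][o:2][c:9](Cl)[cH:6]1`, closes the ring through the new bonds C4-C6 and O2-C9. In its product, `CC(C)c1cc(Cl)on1`, chlorine stands on the ring carbon bonded to oxygen, and this route is called the substituted carbon at oxygen path. The other orientation, drawn as `CC(C)[C:4]#[N+:3][O-:2].Cl[C:9]#[CH:6]>>CC(C)[c:4]1[n:3][o:2][cH:6][c:9]1Cl`, closes the ring through the new bonds C4-C9 and O2-C6. In its product, `CC(C)[c:4]1[n:3][o:2][cH:6][c:9]1Cl`, chlorine stands on the ring carbon bonded to C4, and this route is called the substituted carbon at carbon path. Each product is an isoxazole, a five-membered ring.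

The forecaster reasoned that the bond to C4 would settle the orientation, with C4 as the most electrophilic site of the nitrile oxide. It reasoned that the lone pairs of chlorine would push electron density onto C6, and that C6 would then be the better partner for C4. C9 was thought to be left relatively poor in electrons and better matched with O2. The forecaster argued that the branched group on C4 would sit poorly beside the chlorine-bearing carbon. The forecaster expected that the substituted carbon at oxygen path would have the lower barrier.

The level is ωB97M-V/def2-TZVP//B3LYP-D3(BJ)/def2-SVP in the gas phase, the energies are given in electronic energy and a barrier is counted from the separated molecules, unless something else is named. The blind forecast that the substituted carbon at oxygen path would have the lower barrier does not hold: the barrier in electronic energy above the separated molecules at ωB97M-V/def2-TZVP//B3LYP-D3(BJ)/def2-SVP in the gas phase on the substituted carbon at carbon path, 15.0 kcal/mol, and that on the substituted carbon at oxygen path, 15.3 kcal/mol, are about the same.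

How far have the new bonds come at the two saddle points, where the reacting atoms form a ring of five atoms? By bond order is meant the Wiberg bond order in the IAO basis, at B3LYP-D3(BJ)/def2-SVP. Bond by bond, C4-C6 has covered 21% of the way to its product bond order at the transition state of the substituted carbon at oxygen path, while O2-C9 has covered 15% of the way to its product bond order. Turning the alkyne around exchanges the partners of C4 and O2. For this orientation, C4-C9 has covered 21% of the way to its product bond order at the transition state of the substituted carbon at carbon path, while O2-C6 has covered 18% of the way to its product bond order. At the transition state of the substituted carbon at carbon path, C4-C9 and O2-C6 are about equally far along.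

The heights of the two saddle points can now be set against each other: the barrier in electronic energy above the separated molecules at ωB97M-V/def2-TZVP//B3LYP-D3(BJ)/def2-SVP in the gas phase of the substituted carbon at oxygen path and that of the substituted carbon at carbon path lie 0.3 kcal/mol apart, which counts as about the same. On this gap, the substituted carbon at carbon path and the substituted carbon at oxygen path lie too close to name a winner.

Three further questions concern the saddle points themselves. For the average advance of the new bonds, the mean share of their change in bond order that the two forming bonds have made at the transition state of the substituted carbon at carbon path, 20%, and that at the transition state of the substituted carbon at oxygen path, 18%, are about the same. Synchronicity offers a separate comparison, and the synchronicity at the transition state of the substituted carbon at carbon path, 0.91, is larger than that at the transition state of the substituted carbon at oxygen path, 0.84. As to the position along each path, the transition state is early in both paths.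

At the product end stand the two isoxazoles, and here the reaction energy in electronic energy between the separate, relaxed molecules of the two sides at ωB97M-V/def2-TZVP//B3LYP-D3(BJ)/def2-SVP in the gas phase on the substituted carbon at carbon path, -87.4 kcal/mol, is higher than that on the substituted carbon at oxygen path, -88.7 kcal/mol. A second comparison of the two barriers comes from the level of the geometries, where the barrier in electronic energy above the separated molecules at B3LYP-D3(BJ)/def2-SVP in the gas phase on the substituted carbon at carbon path, 10.1 kcal/mol, is lower than that on the substituted carbon at oxygen path, 11.2 kcal/mol.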